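`[Au+:2]<-1(<-[C:3](#[C:1]1C)c1ccc(cc1[NH2:4])COc1c2ccncc2ccc1)<-[P:5](C)(C(C)(C)C)C(C)(C)C`

What stays the same on both sides of the step? Au2 keeps P5 throughout, the benzene ring keeps its methylene and oxygen link to the isoquinoline, and C1 keeps its methyl group. Now look at the whole step, start on the left and end on the right: `[Au+:2]<-1(<-[C:3](#[C:1]1C)c1ccc(cc1[NH2:4])COc1c2ccncc2ccc1)<-[P:5](C)(C(C)(C)C)C(C)(C)C>>[Au:2](<-[P:5](C(C)(C)C)(C(C)(C)C)C)[C:3]1=[C:1]([NH2+:4]c2cc(ccc12)COc1cccc2c1ccnc2)C`. What happens here is the attack of an ortho heteroatom on an aryl alkyne bound to gold. What sits on the metal? The ligands of Au2 at the start include di-tert-butylmethylphosphine, and beside it you find the alkyne C1-C3, held side-on. You can also see that N4 and C3 sit on neighbouring carbons of the benzene ring. In the end form you read a new five-membered ring of N4, C1, C3 and two benzene carbons, with Au2 on C3 and two hydrogens on N4. As drawn, C1-N4 forms, and Au2-C1 breaks. The source of the structures and energies is OrbMol v2, which is a neural network potential. The whole carries a single positive charge, with no counterion.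

The forecaster had the drawing, the kind of step, the method and a note on the starting form, and no number. The forecaster took the strongly donating phosphine to make the metal a slightly weaker electrophile while stabilising the vinyl gold product, with its tert-butyl groups mainly shielding the metal at little direct cost. It reasoned that the methyl group helped C1 hold positive charge as N4 attacked there, and that the aryl group favoured gold settling on C3. The main cost, it judged, was geometric: the endo closure of the five-membered ring forced the nitrogen in at a poor angle, the rigid benzene tether bent the alkyne strongly, and the aniline nitrogen was only a fair nucleophile. It treated the remote isoquinolinyl ether as a spectator. From all this it looked for a barrier of middling height. The new gold-carbon sigma bond and carbon-nitrogen bond counted in favour, but charge on an acidic ammonium nitrogen in a strained indolium-like ring left the step, in the gas phase, only modestly exothermic in its view. It placed the saddle point fairly late on account of the tether, with the bond from C1 to N4 well advanced and the gold stretched away from C1.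

Turn now to what the calculation found. OrbMol v2 was fitted to ωB97M-V/def2-TZVPD, and a small network trained at this level on like steps corrected its electronic energies. Zero-point energy is left out of the electronic energies. Counting starts at the first minimum, in gas-phase electronic energy. The step climbs through a saddle point 15.5 kcal/mol above the start. The barrier rests on one initial conformer. The forecast of 13.0 kcal/mol for the barrier was 2.5 kcal/mol too low. The end lies 4.6 kcal/mol below the start, leaving 20.1 kcal/mol for the reverse step. For the end minus the start the forecast came to -5.0 kcal/mol, 0.4 kcal/mol too low.

What does the new bond look like along the way? C1-N4 is 2.31 Å at the top of the barrier and 1.52 Å in the final form. The guess for C1-N4 in the transition structure, 2.02 Å, turned out 0.29 Å too short. And the bond that goes? Au2-C1 moves from 2.29 Å in the starting form to 2.74 Å at the top of the barrier and to 3.09 Å in the final form. For Au2-C1 at the saddle point the forecast was 2.62 Å, 0.12 Å too short. Where does the gold settle meanwhile? Au2-C3 measures 2.11 Å at the top of the barrier, against 2.31 Å in the starting form and 2.07 Å in the final form. How does it swing? The angle Au2-C3-C1 is 74° in the starting form, 106° at the top of the barrier and 129° in the final form. And the alkyne itself? C3-C1 passes from 1.23 Å through 1.26 Å at the top of the barrier to 1.33 Å. What about the phosphorus? At the top of the barrier the angle P5-Au2-C3 is 176°, in the final form 177°. Just this one step of the cycle was computed.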